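`C/[CH:2]=[CH:6]/Cl.Clc1ccc([C:9](=[O:1])[O:8][OH:4])cc1>>C[C@H:2]1[C@H:6](Cl)[O:4]1.Clc1ccc([C:9]([OH:1])=[O:8])cc1`

`C/[CH:2]=[CH:6]/Cl.O=[N+]([O-])c1cccc([C:9](=[O:1])[O:8][OH:4])c1>>C[C@@H:2]1[C@@H:6](Cl)[O:4]1.O=[N+]([O-])c1cccc([C:9]([OH:1])=[O:8])c1`

As drawn, from left to right, either reaction is an epoxidation of an alkene by a peracid (the Prilezhaev reaction).

The single change between the two structures lies on the aryl ring of the peracid: the 4-chlorophenyl member has a chlorine atom para to the ring carbon joined to C9, and the 3-nitrophenyl member has a nitro group meta to that carbon. The aryl ring stands directly on C9, and the substituent that differs sits further off, on a ring carbon with no bond that forms or breaks. The alkene `C/[CH:2]=[CH:6]/Cl` is common to both members: C2 bears a methyl group, C6 bears a chlorine atom, and these two groups lie trans across the C2-C6 double bond. In each peracid, C9 is double-bonded to O1 and single-bonded to O8, and the chain runs on from O8 through O4 to H4.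

The bonds change alike in both members. C2-O4 and C6-O4 form, closing a three-membered ring of C2, C6 and O4, and C2-C6 drops to a single bond. O4-O8 breaks. O4-H4 breaks and H4-O1 forms. O8-C9 rises to a double bond, and C9-O1 drops to a single bond. The products are an epoxide and a carboxylic acid: `C[C@@H]1O[C@H]1Cl` and `O=C(O)c1ccc(Cl)cc1` in the 4-chlorophenyl member, `C[C@H]1O[C@@H]1Cl` and `O=C(O)c1cccc([N+](=O)[O-])c1` in the 3-nitrophenyl member, with the two epoxides drawn as mirror images, though each reaction gives both enantiomers equally.

Which barrier is the lower is said only for gaps over 1.0 kcal/mol; both members' barriers are counted from the separated molecules; the barriers are given in electronic energy, in the gas phase; the geometries come from B3LYP-D3(BJ)/def2-SVP for both levels.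

The barriers at B3LYP-D3(BJ)/def2-SVP are 12.9 kcal/mol for the 4-chlorophenyl member and 11.4 kcal/mol for the 3-nitrophenyl member: the 3-nitrophenyl member has the lower barrier, by 1.5 kcal/mol.

The 4-chlorophenyl member comes to a barrier of 14.6 kcal/mol at B3LYP-D3(BJ)/def2-TZVP, the 3-nitrophenyl member to one of 13.0 kcal/mol: the 3-nitrophenyl member has the lower barrier, by 1.6 kcal/mol.

Set against B3LYP-D3(BJ)/def2-SVP, B3LYP-D3(BJ)/def2-TZVP moves the 4-chlorophenyl member's barrier by +1.7 kcal/mol and the 3-nitrophenyl member's by +1.6 kcal/mol; with its sign, as the 3-nitrophenyl member's barrier less the 4-chlorophenyl member's, the gap reads -1.5 kcal/mol and then -1.6 kcal/mol: a move of 0.1 kcal/mol.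

Taking the counted pairs of the class together, 551 pairs of 404 reactions, 1.8 kcal/mol is the median size of a barrier's move and 0.5 kcal/mol that of a gap's; eight of ten gaps move by 1.0 kcal/mol or less; among the 390 pairs with a called gap at B3LYP-D3(BJ)/def2-SVP the order is the same at B3LYP-D3(BJ)/def2-TZVP for 355, the other way round for none and too close to call for 35; the count takes in this pair too.

When a further pair of the class is taken up, the gap at B3LYP-D3(BJ)/def2-TZVP is estimated as the gap at B3LYP-D3(BJ)/def2-SVP, plus or minus 1.0 kcal/mol in eight cases of ten; a single barrier is another matter: its median move, 1.8 kcal/mol, is at least twice the gap's, 0.5 kcal/mol; none of these numbers says how accurate either level is.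

Worked on this pair: a move of 0.1 kcal/mol, within the allowance of 1.0 kcal/mol; the pair's order holds: the 3-nitrophenyl member has the lower barrier at B3LYP-D3(BJ)/def2-SVP and at B3LYP-D3(BJ)/def2-TZVP.

How often such an estimate holds was counted on some computed cases of the class; for further cases it may hold less often.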